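`C[C@@H:5](c1ccoc1)[OH:9].C[N:7]=[CH2:2]>>C[C:5](c1ccoc1)=[O:9].C[NH:7][CH3:2]`

`C[C@H:5](c1ncco1)[OH:9].C[N:7]=[CH2:2]>>C[C:5](c1ncco1)=[O:9].C[NH:7][CH3:2]`

The two reactions shown share their class: either one, taken from left to right as drawn, is an uncatalysed transfer of two hydrogens from an alcohol to an imine.

Same in both the 3-furyl member and the oxazol-2-yl member: the imine on the left-hand side, with a methyl group on N7 and the double bond C2-N7, and the amine on the right-hand side. The other left-hand molecule is a secondary alcohol: C5 carries a methyl group, a ring group, H5 and O9, and O9 carries H9. The right-hand counterpart is a ketone, with the methyl group, the ring group and O9 on C5. In both members two bonds form and two break. The right-hand side has H5-C2 and H9-N7, which makes C2 a methyl carbon of the amine and puts H9 on N7. Gone are H5-C5 and O9-H9. C5-O9 rises to a double bond, and C2-N7 drops to a single bond. The one changed group is the five-membered ring. In the 3-furyl member it is a furan ring, joined through a carbon with ring carbons on either side and the ring oxygen one atom further off. In the oxazol-2-yl member it is an oxazole ring, joined through the carbon between ring nitrogen and ring oxygen. On both sides the group sits directly on C5, an atom whose bonds change.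

The structures of reactants and products were optimised once, at B3LYP-D3(BJ)/def2-SVP, and both levels use them; two reaction energies within 1.0 kcal/mol of each other are too close to call; otherwise the more negative one is named as the lower; both reaction energies are defined alike: the difference between the separate, relaxed molecules of the two sides, with the left-hand side subtracted; the four reaction energies are electronic energies, computed for the gas phase.

At B3LYP-D3(BJ)/def2-SVP, -16.2 kcal/mol is computed as the reaction energy of the 3-furyl member, -11.5 kcal/mol as that of the oxazol-2-yl member: the 3-furyl member is lower in reaction energy by 4.7 kcal/mol.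

The 3-furyl member has a reaction energy of -15.2 kcal/mol at B3LYP-D3(BJ)/def2-TZVP, the oxazol-2-yl member one of -10.2 kcal/mol: the 3-furyl member is lower in reaction energy by 5.0 kcal/mol.

Run the oxazol-2-yl member's reaction forwards and the 3-furyl member's backwards, on paper: the energy of that exchange is the oxazol-2-yl member's reaction energy less the 3-furyl member's.

The step from B3LYP-D3(BJ)/def2-SVP to B3LYP-D3(BJ)/def2-TZVP changes the reaction energy of the 3-furyl member by +1.0 kcal/mol and that of the oxazol-2-yl member by +1.3 kcal/mol: the difference goes from +4.7 kcal/mol to +5.0 kcal/mol, a change of 0.3 kcal/mol.

For 169 counted pairs from 157 reactions of the class, by size, reaction energies shift by 2.0 kcal/mol in the median and differences change by 0.3 kcal/mol; eight in ten differences change by no more than 0.8 kcal/mol; 113 pairs can be ranked at B3LYP-D3(BJ)/def2-SVP, and at B3LYP-D3(BJ)/def2-TZVP the ranking is unchanged in 112, reversed in none and lost, as too close, in 1; the pairs counted for the class include this pair.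

If a pair is a new one of this class, no correction is applied: the difference at B3LYP-D3(BJ)/def2-SVP is taken over at B3LYP-D3(BJ)/def2-TZVP, and eight times out of ten that misses by 0.8 kcal/mol or less; in 112 of the 113 ranked pairs the lower member stays the same; for a single reaction energy the median shift is 2.0 kcal/mol: at least twice a difference's 0.3 kcal/mol; the accuracy of either level is not what these counts test.

Held against that rule, this pair's difference changes by 0.3 kcal/mol, within the rule's 0.8 kcal/mol; the ranking is the same both times: the 3-furyl member lies lower at B3LYP-D3(BJ)/def2-SVP and at B3LYP-D3(BJ)/def2-TZVP.

How often such an estimate holds was counted on some computed cases of the class; for further cases it may hold less often.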